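In `C[N+:7](C)([C@@H:5](c1ccccc1Cl)[CH:2]=[CH2:1])[O-:8]>>C[N:7](C)[O:8][CH2:1]/[CH:2]=[CH:5]\c1ccccc1Cl`, C1-O8 forms and C5-N7 breaks: what stands on each side, and where does this step lie in its class? As drawn, from left to right, this step is a [2,3]-Meisenheimer rearrangement of an allylic amine oxide. The reactant is an overall neutral molecule with two formal charges on neighbouring atoms: N7 is positive and O8, bonded to N7 alone, is negative. Besides O8, N7 bears two methyl groups and C5. C5 is a stereocentre carrying one hydrogen, an ortho-chlorophenyl group and a vinyl group, in which C2 is bonded to C5 and C1 is the terminal methylene end. The product is an uncharged hydroxylamine ether, with neither formal charge remaining and O8 as the link between N7 and C1. C1 is a methylene carbon bonded to O8 and C2 on this side. C1-C2 drops to a single bond. C2-C5 rises to a double bond. C5 is an alkene carbon here, with one hydrogen and the aryl ring, and the stereocentre of the reactant is gone. Across the new double bond, as drawn, C1 and the aryl ring stand cis. All energies are electronic energies in the gas phase; one set of geometries, optimised at B3LYP-D3(BJ)/def2-SVP, serves both levels; reaction energies are differences between the reactant and the product, each at its lowest located minimum. This step's reaction energy reads -17.0 kcal/mol at B3LYP-D3(BJ)/def2-SVP and -13.9 kcal/mol at B3LYP-D3(BJ)/def2-TZVP: the reaction energy shifts by +3.1 kcal/mol. Within the class, over 33 counted steps, the same change of level shifts the reaction energy by +3.7 kcal/mol in the median, by +2.6 kcal/mol to +4.3 kcal/mol in eight of ten; this step is among those counted and lies inside that span. As to a further step of the class, add 3.7 kcal/mol to its reaction energy at B3LYP-D3(BJ)/def2-SVP to estimate the one at B3LYP-D3(BJ)/def2-TZVP, give or take 1.1 kcal/mol (how far that span reaches from its median); that margin is on the change of level alone. On this step: -17.0 kcal/mol plus 3.7 kcal/mol gives -13.3 kcal/mol; at B3LYP-D3(BJ)/def2-TZVP the calculation gives -13.9 kcal/mol, a gap of 0.6 kcal/mol, inside the margin.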